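`C[Si](C)(C)Oc1ccc[c:5](-[c:9]2[n:4][o:2][c:6](=O)[o:1]2)c1`

I start with what sits on the ring. C9 carries the aryl ring through C5. C9 is also bonded to N4 and O1. N4 is bonded to O2, and O2 and O1 both sit on C6. C6 also carries a carbonyl oxygen. That closes a five-membered ring. The aryl ring carries a silyl ether oxygen meta to C5. Here is the step as drawn: `C[Si](C)(C)Oc1ccc[c:5](-[c:9]2[n:4][o:2][c:6](=O)[o:1]2)c1>>C[Si](C)(C)Oc1ccc[c:5]([N:4]=[C:9]=[O:1])c1.O=[C:6]=[O:2]`.

The step drawn here, read from left to right, is a loss of carbon dioxide from a dioxazolone to an isocyanate (the Lossen type).

I read the changes off the drawing. C5-N4 forms. C5-C9 breaks. N4-O2 breaks. C6-O1 breaks. So C5 moves from C9 to N4. C6 leaves with O2 and its carbonyl oxygen as carbon dioxide. N4, C9 and O1 make up the isocyanate group.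

The forecaster reasoned that N4-O2 was the weakest link in the ring and that cleaving it would start the reaction. It reasoned that C6-O1 would follow closely, since both bonds belonged to the loss of the leaving molecule. The forecaster expected the aryl group to slide onto N4 only once N4 had lost O2. The forecaster concluded that C6-O1 would change earlier than C5-N4. It pictured a path in two stages, loss of the leaving molecule and then migration. The forecaster judged the transition state central, with the bonds to oxygen breaking and the migration yet to begin. It argued that a nitrogen-oxygen bond and a carbon-oxygen bond would have to stretch a good way before the new bonds paid back any energy. It guessed a figure for the barrier from that.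

Now I follow the path from the reactant end. Unless something else is named, an energy here is an electronic energy at B3LYP-D3(BJ)/def2-SVP in the gas phase, and a barrier is counted from the minimum at the reactant end of the path. By bond order is meant the Wiberg bond order in the IAO basis, by charge the IAO charge. I keep my eye on C5-N4, C5-C9, N4-O2 and C6-O1. 1% into the stretch of the path in which the bonds change, the electronic energy at B3LYP-D3(BJ)/def2-SVP in the gas phase stands at 10.6 kcal/mol above the minimum at the reactant end of the path; C5-N4 is 2.40 Å long (bond order 0.01), C5-C9 is 1.50 Å long (0.99), N4-O2 is 1.46 Å long (0.95), C6-O1 is 1.48 Å long (0.87).

Where does the transition state lie? The transition state lies at 34% of the stretch of the path in which the bonds change. And the four bonds at that point? 34% into the stretch of the path in which the bonds change, the electronic energy at B3LYP-D3(BJ)/def2-SVP in the gas phase stands at 42.4 kcal/mol above the minimum at the reactant end of the path; C5-N4 is 2.14 Å long (bond order 0.18), C5-C9 is 1.53 Å long (0.84), N4-O2 is 1.95 Å long (0.34), C6-O1 is 2.08 Å long (0.23).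

I commit to the height next. The climb comes out as a barrier of 42.4 kcal/mol in electronic energy above the minimum at the reactant end of the path at B3LYP-D3(BJ)/def2-SVP in the gas phase. Beside it the calculation gives a barrier of 45.5 kcal/mol in electronic energy above the minimum at the reactant end of the path at ωB97M-V/def2-TZVP//B3LYP-D3(BJ)/def2-SVP in the gas phase. The blind forecast of 33.0 kcal/mol for the barrier in electronic energy above the minimum at the reactant end of the path at B3LYP-D3(BJ)/def2-SVP in the gas phase came out 9.4 kcal/mol too low.

How far have the bond changes come at that saddle? The blind forecast that the transition state would be central holds: judged by how far the bond changes have come, the transition state is central. At the transition state, C6-O1 is further along than C5-N4, and N4-O2 is further along than C5-N4 at the transition state.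

Do the bonds change together or one after the other? The blind forecast that C6-O1 would change before C5-N4 along the path holds: along the path C6-O1 changes before C5-N4. C6-O1 reaches half of its change at 19% of the stretch of the path in which the bonds change, and N4-O2 reaches half of its change at 27% of that stretch. So the forecaster's guess that N4-O2 would break first, with C6-O1 following, does not hold. C5-N4 reaches half of its change at 57% of that stretch, and C5-C9 reaches half of its change at 58% of that stretch. On the shape of the path, the blind forecast that the path would run in two stages does not hold: the path runs in one stage.

Now I go back to C5-N4 and C5-C9 on the far side of the saddle. 98% into the stretch of the path in which the bonds change, the electronic energy at B3LYP-D3(BJ)/def2-SVP in the gas phase stands at 16.8 kcal/mol below the minimum at the reactant end of the path; C5-N4 is 1.45 Å long (bond order 0.92), C5-C9 is 2.05 Å long (0.08), N4-O2 is 2.75 Å long (0.00), C6-O1 is 2.56 Å long (0.01). The point at 98% of that stretch is not the path's end: its energy stands 26.6 kcal/mol above the minimum at the product end of the path. The step has a -43.4 kcal/mol reaction energy in electronic energy between the minima at the two ends of the path at B3LYP-D3(BJ)/def2-SVP in the gas phase.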